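I start from the drawing: `C[Si:6](C)(C)[O:9]/[CH:8]=[CH:2]\[C:1](c1ccncc1)=[O:4]>>C[Si:6](C)(C)[O:4]/[C:1](c1ccncc1)=[CH:2]\[CH:8]=[O:9]`. Si6 carries three methyl groups and sits on O9. O9 sits on C8, C8 is double-bonded to C2, and C2 is joined to C1. C1 carries the carbonyl oxygen O4 and a pyridine ring. On the right, Si6 sits on O4, so O4-Si6 forms and O9-Si6 breaks. C1-C2 rises to a double bond, and C8-O9 rises to a double bond. O4-C1 drops to a single bond, and C2-C8 drops to a single bond. The step drawn here, read from left to right, is a 1,5-shift of a silyl group between the two oxygens of a silyl enol ether of a 1,3-dicarbonyl compound.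

The saddle point and the minima on both sides were optimised at B3LYP-D3(BJ)/def2-SVP. Every other level here is a single point on those geometries. How high is the barrier at the level of the optimisation? What reaction energy goes with it? How far does each other level differ?

Barriers are counted from the reactant at its lowest located minimum; unless something else is named they are given in electronic energy, in the gas phase, at B3LYP-D3(BJ)/def2-SVP. For the optimised structures, the calculation finds a barrier in electronic energy above the reactant at its lowest located minimum at B3LYP-D3(BJ)/def2-SVP in the gas phase that comes to 11.1 kcal/mol. Across the step I note a reaction energy in electronic energy between the separate, relaxed molecules of the two sides at B3LYP-D3(BJ)/def2-SVP in the gas phase that comes to 0.2 kcal/mol.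

I keep the basis set and turn to the next level. This single point delivers a barrier in electronic energy above the reactant at its lowest located minimum at B3LYP/def2-SVP//B3LYP-D3(BJ)/def2-SVP in the gas phase that comes to 12.4 kcal/mol. I write beside it a reaction energy in electronic energy between the separate, relaxed molecules of the two sides at B3LYP/def2-SVP//B3LYP-D3(BJ)/def2-SVP in the gas phase that comes to 2.0 kcal/mol. Going from B3LYP-D3(BJ)/def2-SVP to B3LYP/def2-SVP//B3LYP-D3(BJ)/def2-SVP, in electronic energy in the gas phase, raises the barrier, counted from the reactant at its lowest located minimum, by 1.3 kcal/mol.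

Now I change the basis set. Here I read a barrier in electronic energy above the reactant at its lowest located minimum at B3LYP-D3(BJ)/def2-TZVP//B3LYP-D3(BJ)/def2-SVP in the gas phase that comes to 12.0 kcal/mol. The two sides now stand at a reaction energy in electronic energy between the separate, relaxed molecules of the two sides at B3LYP-D3(BJ)/def2-TZVP//B3LYP-D3(BJ)/def2-SVP in the gas phase that comes to -0.4 kcal/mol. Going from B3LYP-D3(BJ)/def2-SVP to B3LYP-D3(BJ)/def2-TZVP//B3LYP-D3(BJ)/def2-SVP, in electronic energy in the gas phase, moves the barrier, counted from the reactant at its lowest located minimum, by 0.9 kcal/mol, which counts as about the same.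

I stay on that basis set and change the functional. The computed result is a barrier in electronic energy above the reactant at its lowest located minimum at ωB97X-D/def2-TZVP//B3LYP-D3(BJ)/def2-SVP in the gas phase that comes to 12.5 kcal/mol. With it comes a reaction energy in electronic energy between the separate, relaxed molecules of the two sides at ωB97X-D/def2-TZVP//B3LYP-D3(BJ)/def2-SVP in the gas phase that comes to -0.2 kcal/mol. Going from B3LYP-D3(BJ)/def2-SVP to ωB97X-D/def2-TZVP//B3LYP-D3(BJ)/def2-SVP, in electronic energy in the gas phase, raises the barrier, counted from the reactant at its lowest located minimum, by 1.4 kcal/mol.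

One level remains. It yields a barrier in electronic energy above the reactant at its lowest located minimum at ωB97M-V/def2-TZVP//B3LYP-D3(BJ)/def2-SVP in the gas phase that comes to 10.8 kcal/mol. Next to that I put a reaction energy in electronic energy between the separate, relaxed molecules of the two sides at ωB97M-V/def2-TZVP//B3LYP-D3(BJ)/def2-SVP in the gas phase that comes to 0.0 kcal/mol. Going from B3LYP-D3(BJ)/def2-SVP to ωB97M-V/def2-TZVP//B3LYP-D3(BJ)/def2-SVP, in electronic energy in the gas phase, moves the barrier, counted from the reactant at its lowest located minimum, by 0.3 kcal/mol, which counts as about the same.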